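What lay before the forecaster? Only the drawn structures and the list of bonds that change; no energy, length or bond order lay there. The step as drawn is `O=C(C(F)(F)F)[C:8]1=[CH:9][C@H:6](c2ccccc2)[S:5](=O)(=O)[CH2:4]1>>O=C(C(F)(F)F)[C:8](/[CH:9]=[CH:6]\c1ccccc1)=[CH2:4].O=[S:5]=O`. As drawn, from left to right, this step is a cheletropic loss of sulfur dioxide from a 3-sulfolene to a diene. The five-membered ring holds S5 with its two oxygens, flanked by the methylene carbon C4 and by C6, which bears a phenyl group. C8 carries the trifluoroacetyl group and is doubly bonded to C9. Both C6-S5 and C4-S5 break, and sulfur dioxide leaves. C6-C9 rises to a double bond, C8-C4 rises to a double bond, and C9-C8 drops to a single bond.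

The forecaster reasoned that the two breaking bonds were not equivalent. It expected C6 to become a benzylic end able to delocalize developing radical or partial-charge character. C4 was expected to stay a bare methylene end with no such help. The forecaster concluded that C6-S5 would be stretched considerably further than C4-S5. The trifluoroacetyl group should help pull electron density through the pi system and lower the barrier somewhat. The forecaster judged that these two substituents had to be balanced against the intrinsic cost of breaking two carbon-sulfur bonds. It pictured partly broken bonds and a partly formed diene, and it expected a saddle point sitting between the two ends of the step.

A sceptic asks for the saddle point itself before anything else. The calculation locates a structure with a single imaginary frequency of 273i cm-1, and the path runs in one stage. What lengths do the two bonds reach? Take the bond at the phenyl-bearing carbon, which runs from C6-S5 at 1.89 Å at the reactant end of the path to C6-S5 at 2.56 Å at the transition state. The forecast of 2.55 Å for C6-S5 was 0.01 Å too short, which counts as a hit. The methylene end runs from C4-S5 at 1.84 Å at the reactant end of the path to C4-S5 at 2.21 Å at the transition state. The forecast of 2.25 Å for C4-S5 was 0.04 Å too long, which counts as a hit. Which of the two bonds carries the motion over the top? C4-S5 makes up 64% of the stretching of the two breaking bonds in the imaginary mode, and C6-S5 makes up 36% of the stretching of the two breaking bonds in the imaginary mode.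

Next is the height of the climb. The level is ωB97M-V/def2-TZVP//B3LYP-D3(BJ)/def2-SVP in the gas phase and the energies are given in electronic energy, unless something else is named; a barrier is counted from the reactant at its lowest located minimum. How much of that height depends on the method chosen? Keeping the structures of the saddle point and of the minima on both sides as B3LYP-D3(BJ)/def2-SVP gave them, the barrier in electronic energy above the reactant at its lowest located minimum in the gas phase is 19.9 kcal/mol at B3LYP-D3(BJ)/def2-SVP, 30.3 kcal/mol at M06-2X/6-31G(d), 30.9 kcal/mol at ωB97X-D/6-311+G(d,p), 29.5 kcal/mol at ωB97X-D/def2-SVP and 35.4 kcal/mol at ωB97M-V/def2-TZVP. The blind forecast of 30.0 kcal/mol for the barrier in electronic energy above the reactant at its lowest located minimum at ωB97M-V/def2-TZVP//B3LYP-D3(BJ)/def2-SVP in the gas phase was 5.4 kcal/mol too low.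

What does a continuum medium do to the climb? Going from the gas phase to the SMD (solvation model based on density) continuum model of acetonitrile at B3LYP-D3(BJ)/def2-SVP, in electronic energy, raises the barrier, counted from the reactant at its lowest located minimum, by 2.3 kcal/mol. For the other solvent, going from the gas phase to the SMD (solvation model based on density) continuum model of toluene at B3LYP-D3(BJ)/def2-SVP, in electronic energy, moves the barrier, counted from the reactant at its lowest located minimum, by 1.0 kcal/mol, which counts as about the same. And what separates the two ends of the step? The computed balance is a 19.0 kcal/mol reaction energy in electronic energy between the separate, relaxed molecules of the two sides at ωB97M-V/def2-TZVP//B3LYP-D3(BJ)/def2-SVP in the gas phase.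

There remains the look of the saddle point, and for that the bonds have to be gauged by something other than length. Charges are IAO charges and bond orders are Wiberg bond orders in the IAO basis, at B3LYP-D3(BJ)/def2-SVP. The optimised structure has a C6-S5 bond order of 0.21 at the transition state and a C4-S5 bond order of 0.40. In the carbon frame stand a C6-C9 bond order of 1.41, a C8-C4 bond order of 1.30 and a C9-C8 bond order of 1.41. How far along are the breaking bonds? C6-S5 stands at 71% of its change in bond order, and C4-S5 stands at 46% of its change in bond order. The two breaking bonds have made 58% of their change in bond order on average, with a synchronicity of 0.79 at the transition state. The blind forecast that the transition state would be central holds: the transition state is central.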